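Start with what sits on the reacting atoms in `Clc1ccccc1[N:6]=[N+:1]=[N-:4].FC(F)(F)OC[C:9]#[CH:7]>>FC(F)(F)OC[c:9]1[n:4][n:1][n:6](-c2ccccc2Cl)[cH:7]1`. What do you see? N6 carries a phenyl ring with an ortho chlorine, and N4 is the bare end of the azide. C7 is the alkyne end that keeps its hydrogen. C9 carries a methylene joined through oxygen to the trifluoromethyl group. Which bonds must form? Two bonds form: N6-C7 and N4-C9. The product holds a five-membered ring of three nitrogens and two carbons.

The step drawn here, read from left to right, is a 1,3-dipolar cycloaddition of an azide to an alkyne.

How high should the climb be? The forecaster reasoned that the alkyne was nearly unactivated and that the trifluoromethoxy group would neither strongly raise nor lower the barrier. It reasoned that such a pair would need thermal activation. It expected a further penalty because it mistakenly placed the substituent beside the aryl-bearing nitrogen; the substituent in fact sits on C9, which bonds to the bare N4. The forecaster reasoned that trading the carbon-carbon triple bond and two nitrogen double bonds for the new ring would release a great deal of energy. From the same mistaken placement, it expected compression of the substituent against the chlorinated ring to trim that gain slightly.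

Now fix the convention: unless the sentence names something else, read every energy as electronic energy at ωB97M-V/def2-TZVP on geometries from B3LYP-D3(BJ)/def2-SVP in the gas phase and every barrier as measured from the separated molecules. The calculation gives a barrier of 15.8 kcal/mol above the separated molecules, in electronic energy at ωB97M-V/def2-TZVP//B3LYP-D3(BJ)/def2-SVP in the gas phase. On the height of the climb, the blind forecast of 25.0 kcal/mol for the barrier in electronic energy above the separated molecules at ωB97M-V/def2-TZVP//B3LYP-D3(BJ)/def2-SVP in the gas phase turned out 9.2 kcal/mol too high.

Where else can the count start? Take the minimum at the reactant end of the path, and the climb comes out as a barrier of 21.3 kcal/mol above the complex of the two partners, in electronic energy at ωB97M-V/def2-TZVP//B3LYP-D3(BJ)/def2-SVP in the gas phase. How far apart do the two zeros lie? Counted from the complex of the two partners the barrier in electronic energy at B3LYP-D3(BJ)/def2-SVP in the gas phase is 7.3 kcal/mol higher than counted from the separated molecules. The depth of the complex is no sharp number here: in a double-zeta basis close partners borrow each other's basis functions, and that lowers both the complex and the transition state by a few kcal/mol against the separated molecules.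

Now keep the structures and change the method. One set of structures, the saddle point and the minima on both sides as optimised at B3LYP-D3(BJ)/def2-SVP, gives a barrier in electronic energy above the separated molecules in the gas phase of 10.9 kcal/mol at B3LYP-D3(BJ)/def2-SVP, 16.0 kcal/mol at M06-2X/6-311+G(d,p), 18.7 kcal/mol at M06-2X/def2-TZVP, 18.0 kcal/mol at ωB97X-D/def2-TZVP and 15.8 kcal/mol at ωB97M-V/def2-TZVP. Set each against the geometry's own level. Take one pair: from B3LYP-D3(BJ)/def2-SVP to M06-2X/6-311+G(d,p)//B3LYP-D3(BJ)/def2-SVP the barrier, counted from the separated molecules, rises by 5.1 kcal/mol; both barriers are in electronic energy in the gas phase. Then comes the next: from B3LYP-D3(BJ)/def2-SVP to M06-2X/def2-TZVP//B3LYP-D3(BJ)/def2-SVP the barrier, counted from the separated molecules, rises by 7.8 kcal/mol; both barriers are in electronic energy in the gas phase. The third pair reads alike in form: from B3LYP-D3(BJ)/def2-SVP to ωB97X-D/def2-TZVP//B3LYP-D3(BJ)/def2-SVP the barrier, counted from the separated molecules, rises by 7.1 kcal/mol; both barriers are in electronic energy in the gas phase.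

What does a continuum around the molecules do? With the polar medium, the barrier, counted from the separated molecules, rises by 1.7 kcal/mol on the way from the gas phase into a conductor-like polarizable continuum model of acetonitrile, at B3LYP-D3(BJ)/def2-SVP, in electronic energy, and the barrier, counted from the separated molecules, moves by 0.3 kcal/mol on the way from the gas phase into the SMD (solvation model based on density) continuum model of acetonitrile, at B3LYP-D3(BJ)/def2-SVP, in electronic energy: the two values count as about the same. Turn to the other medium: the barrier, counted from the separated molecules, moves by 1.0 kcal/mol on the way from the gas phase into a conductor-like polarizable continuum model of toluene, at B3LYP-D3(BJ)/def2-SVP, in electronic energy: the two values count as about the same, and the barrier, counted from the separated molecules, moves by 0.5 kcal/mol on the way from the gas phase into the SMD (solvation model based on density) continuum model of toluene, at B3LYP-D3(BJ)/def2-SVP, in electronic energy: the two values count as about the same.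

Where does the step lead? The path ends with a reaction energy that comes to -70.7 kcal/mol between the minima at the two ends of the path, in electronic energy at ωB97M-V/def2-TZVP//B3LYP-D3(BJ)/def2-SVP in the gas phase. The geometry's own level gives a reaction energy that comes to -67.5 kcal/mol between the minima at the two ends of the path, in electronic energy at B3LYP-D3(BJ)/def2-SVP in the gas phase. The separated molecules give a reaction energy that comes to -76.2 kcal/mol between the separate, relaxed molecules of the two sides, in electronic energy at ωB97M-V/def2-TZVP//B3LYP-D3(BJ)/def2-SVP in the gas phase. Concerning that final figure, the blind forecast of -55.0 kcal/mol for the reaction energy in electronic energy between the separate, relaxed molecules of the two sides at ωB97M-V/def2-TZVP//B3LYP-D3(BJ)/def2-SVP in the gas phase turned out 21.2 kcal/mol too high.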